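`CO[C:9]([CH:2]=[CH2:5])=[CH2:8].NC(=O)[CH:4]=[CH2:3]`

Two new bonds have to be made, C5-C3 and C8-C4. They join the ends of the diene `[CH2:5]=[CH:2][C:9](=[CH2:8])OC` to the two alkene carbons of `[CH2:3]=[CH:4]C(N)=O`. No bond between the labelled atoms is broken outright.

What happens to the double bonds? In the drawn structures C5-C2 drops to a single bond, C9-C8 drops to a single bond, and C3-C4 drops to a single bond. Between them, C2-C9 rises to a double bond. C9 keeps its methoxy group and C4 keeps its amide group, so the product `CO[C:9]1=[CH:2][CH2:5][CH2:3][C@H:4](C(N)=O)[CH2:8]1` has the amide-bearing carbon joined through C8 to the methoxy-bearing carbon.

What does the saddle point look like? The reacting atoms form a ring of six atoms there, with the diene s-cis, and the approach is the exo one.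

How is the energy counted? In what comes next, the level is B3LYP-D3(BJ)/def2-SVP in the gas phase and the energies are given in electronic energy, unless something else is named; a barrier is counted from the separated molecules. The saddle point and the minima on both sides were optimised at that level; each other level is a single point on those geometries.

How high is the barrier at the geometry's own level? The optimised structures give a barrier in electronic energy above the separated molecules at B3LYP-D3(BJ)/def2-SVP in the gas phase that comes to 13.2 kcal/mol. For the reaction as a whole they give a reaction energy in electronic energy between the separate, relaxed molecules of the two sides at B3LYP-D3(BJ)/def2-SVP in the gas phase that comes to -46.7 kcal/mol.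

What does the next level make of the same step? Its single points yield a barrier in electronic energy above the separated molecules at M06-2X/6-31G(d)//B3LYP-D3(BJ)/def2-SVP in the gas phase that comes to 15.3 kcal/mol. As for the shift, going from B3LYP-D3(BJ)/def2-SVP to M06-2X/6-31G(d)//B3LYP-D3(BJ)/def2-SVP, in electronic energy in the gas phase, raises the barrier, counted from the separated molecules, by 2.1 kcal/mol. The product side comes with a reaction energy in electronic energy between the separate, relaxed molecules of the two sides at M06-2X/6-31G(d)//B3LYP-D3(BJ)/def2-SVP in the gas phase that comes to -52.0 kcal/mol.

And the third level? Here the calculation finds a barrier in electronic energy above the separated molecules at ωB97X-D/def2-TZVP//B3LYP-D3(BJ)/def2-SVP in the gas phase that comes to 20.4 kcal/mol. The reaction itself has a reaction energy in electronic energy between the separate, relaxed molecules of the two sides at ωB97X-D/def2-TZVP//B3LYP-D3(BJ)/def2-SVP in the gas phase that comes to -47.2 kcal/mol. Against the geometry's own level, going from B3LYP-D3(BJ)/def2-SVP to ωB97X-D/def2-TZVP//B3LYP-D3(BJ)/def2-SVP, in electronic energy in the gas phase, raises the barrier, counted from the separated molecules, by 7.2 kcal/mol.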